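`C[C:9](C)=[S+:6][O-:2].C[C:3]#[C:1]c1ccc([N+](=O)[O-])cc1`

Two methyl groups sit on C9, a methyl group sits on C3, and a phenyl ring sits on C1 in the reaction as drawn: `C[C:9](C)=[S+:6][O-:2].C[C:3]#[C:1]c1ccc([N+](=O)[O-])cc1>>C[C:9]1(C)[S:6][O:2][C:3](C)=[C:1]1c1ccc([N+](=O)[O-])cc1`. That ring carries a nitro group at the para position. C1 and C3 are the two carbons of a triple bond, and neither bears a hydrogen.

What does the other partner bring? It is a chain of three atoms: C9 is doubly bonded to S6, and S6 is bonded to O2. S6, in the middle, bears a formal positive charge, and O2, at the end, bears a formal negative charge. C9 and O2 are the two ends of the chain.

Which atoms of the two partners become bonded? The product as drawn settles this. C9 is bonded to C1 in it, and O2 is bonded to C3. Two bonds form, then, C9-C1 and O2-C3, one at each end of the chain. The carbon with the two methyl groups stands next to the carbon with the nitrophenyl ring, and the oxygen stands on the carbon with the single methyl group.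

What becomes of the multiple bonds? C9-S6 drops to a single bond. C1-C3 drops to a double bond, and the product keeps that double bond between the carbon with the phenyl ring and the carbon with the methyl group. S6 and O2 carry no formal charge in the product.

What shape results? The product is a ring of five atoms, running C9, S6, O2, C3, C1 and back to C9, with sulfur and oxygen as neighbours. At the saddle point the reacting atoms form a ring of five atoms.

How high is the barrier of this step?

No structure was relaxed in a solvent: each number there rests on single points at the gas-phase geometries and is set against the gas phase; energies are electronic, at B3LYP-D3(BJ)/def2-SVP, the barrier counted from the complex of the two partners; 0.5 kcal/mol or less counts as about the same. For this step the calculation gives a barrier of 22.5 kcal/mol in the gas phase.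

Acetonitrile raises the barrier by 1.1 kcal/mol in the conductor-like model and raises it by 0.9 kcal/mol in SMD. Toluene raises the barrier by 0.6 kcal/mol in the conductor-like model and raises it by 0.3 kcal/mol in SMD: the second counts as about the same as in the gas phase. Between the two solvents in the conductor-like model the barrier differs by 0.5 kcal/mol, which counts as about the same.

Charges are IAO charges. The labelled atoms are C9, S6 and O2 of the sulfur-bearing partner and C3 and C1 of the alkyne: C9-C1 and O2-C3 form, C9-S6 drops to a single bond, C1-C3 drops to a double bond, and S6-O2 is drawn as a single bond on both sides. At the transition state the labelled atoms bear 0.34 e less charge, signs aside, than at the reactant end of the path. Take 100 steps computed alike whose labelled atoms bear over 0.10 e less charge, signs aside, at the transition state: acetonitrile in the conductor-like model lowers the barrier in 31 of them, leaves it about the same in 35 and raises it in 34; this step is among the 34 with the higher barrier; in SMD acetonitrile raises this step's barrier. The def2-SVP basis is too small for the bonds of oxidised sulfur. On the same geometries the more reliable ωB97M-V/def2-TZVP gives this step a gas-phase barrier of 30.4 kcal/mol.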